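What does the barrier of this cycloaddition do when the bromine on the alkyne is replaced by chlorine?

Let us begin with the drawing. The dipole `[CH2:2]=[N+:5](C)[N-:4]C(=O)C(F)(F)F` appears in both reactions: a methylene end, C2, sits on the positively charged N5, which also bears a methyl group, and the negatively charged N4 carries the trifluoroacetyl group. The partner is `[CH:8]#[C:6]Br` in the bromo member and `[CH:8]#[C:6]Cl` in the chloro member. The group that varies sits on C6, an atom that gains a bond: C2-C6 forms at that carbon, and N4-C8 forms at the other alkyne carbon, which carries a hydrogen. So the halogen stands directly on a reacting atom, and nothing else differs.

Take now what a forecaster expected from these structures alone. The forecaster reasoned that the substituent directly at the bond-forming carbon should matter most. It argued that the larger and more polarisable bromine and its weaker carbon-halogen bond would let C6 bend toward the transition-state geometry with less resistance. The forecaster expected the bromo alkyne to have the slightly lower barrier, and it judged the gap small enough to count the two barriers as about the same.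

Unless something else is named, an energy here is an electronic energy at ωB97M-V/def2-TZVP on geometries from B3LYP-D3(BJ)/def2-SVP in the gas phase, and a barrier is counted from the separated molecules. On the gap itself, the blind forecast of 0.5 kcal/mol for the gap between the two barriers in electronic energy above the separated molecules at ωB97M-V/def2-TZVP//B3LYP-D3(BJ)/def2-SVP in the gas phase came out 0.6 kcal/mol too small. The blind forecast that the two barriers would come out about the same does not hold: the barrier in electronic energy above the separated molecules at ωB97M-V/def2-TZVP//B3LYP-D3(BJ)/def2-SVP in the gas phase for the bromo member, 12.4 kcal/mol, is lower than that for the chloro member, 13.5 kcal/mol. In the calculation, read from the chloro member to the bromo member, the barrier in electronic energy above the separated molecules at ωB97M-V/def2-TZVP//B3LYP-D3(BJ)/def2-SVP in the gas phase of the bromo member lies 1.1 kcal/mol below that of the chloro member.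

Now look inside each transition state. By bond order is meant the Wiberg bond order in the IAO basis, by charge the IAO charge, at B3LYP-D3(BJ)/def2-SVP. The transition state is early in both members. The question starts at C6, the atom that bears the halogen. In the optimised structures, the charge on C6 at the transition state of the chloro member, -0.15 e, is more positive than that at the transition state of the bromo member, -0.22 e. Then come the two forming bonds, C2-C6 and N4-C8, and the atoms C2, N4 and C8. For these, the two members are about the same in the mean share of their change in bond order that the two forming bonds have made, the charge on C2, the charge on N4, the charge on C8 and the synchronicity, all at the transition state.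

The step ends in the ring compounds `CN1CC(Br)=CN1C(=O)C(F)(F)F` and `CN1CC(Cl)=CN1C(=O)C(F)(F)F`. Where the step ends, the reaction energy in electronic energy between the separate, relaxed molecules of the two sides at ωB97M-V/def2-TZVP//B3LYP-D3(BJ)/def2-SVP in the gas phase for the chloro member, -64.4 kcal/mol, and that for the bromo member, -64.1 kcal/mol, are about the same. One last look goes to the method that produced the geometries, where the barrier in electronic energy above the separated molecules at B3LYP-D3(BJ)/def2-SVP in the gas phase for the chloro member, 7.5 kcal/mol, is higher than that for the bromo member, 6.4 kcal/mol.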